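How high is the barrier for `[CH:7](/c1sccc1-c1ccccc1Cl)=[N:9]\c1ccc(F)cc1.C1OCC[C:2]([N:11]2[C@H]([C:4](=O)[OH:6])CCC2)=[CH:3]1>>C1/[C:2]([C@H:3](COC1)[C@@H:7]([NH:9]c1ccc(F)cc1)c1c(ccs1)-c1ccccc1Cl)=[N+:11]1/[C@H]([C:4]([O-:6])=O)CCC1`, and how far have its bonds come at the saddle point?

Let us begin with someone who has only the structures in hand. On seeing them, the forecaster reasoned that C3 would attack C7 while the acid would deliver H6 to N9. It pictured a cyclic arrangement in which the acid would both activate and orient the imine. The forecaster reasoned that charge would build up as the enamine became an iminium ion and the acid a carboxylate. That separated charge should find stabilisation only in the closeness of the two partners.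

From there the forecaster turned to the proton. It reasoned that H6 would have to move a considerable distance because the negative charge developing on N9 would need neutralising. The forecaster judged N9 a fairly good base toward the acid once C7 came under attack. H6-O6 should therefore be clearly stretched, and H6 should sit somewhat closer to O6 than to N9 or be roughly shared between them.

The forecaster then considered the new carbon-carbon bond. It judged the imine only moderately electrophilic, since the thienyl and fluoroaryl groups should offer little activation. C7-C3 should therefore be fairly advanced at the transition state.

For the barrier, the forecaster reasoned that the cost would lie in losing the carbon-nitrogen pi bond and in separating charge. It expected the contact between acid and imine to offset much of that cost, along with the contact between the large aromatic groups and the enamine ring. It expected the substitution at C3 and the ortho-substituted biaryl to add a little. The forecaster concluded that the barrier should be positive when counted from the separated partners.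

Now to the drawn structures. In kind, the step is an addition of a proline enamine to an imine. The enamine carries a six-membered oxygen ring and a five-membered proline ring, and the acid group sits on the proline ring. Two bonds form, C7-C3 and N9-H6, and one breaks, H6-O6. N9-C7 becomes a single bond, C2-C3 becomes a single bond, and N11-C2 rises to a double bond. In the product N11 bears a positive charge and O6 a negative one.

The origin of structures and energies is OrbMol v2 (a neural network potential). The zero is the separate molecules, in gas-phase electronic energy. The step comes out with a 5.2 kcal/mol barrier. The blind forecast of 7.0 kcal/mol for the barrier lies 1.8 kcal/mol over the calculated value. Next comes a reaction energy that comes to -9.0 kcal/mol between the separated, relaxed molecules of both sides. The path started from one initial conformer.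

On to the bonds themselves. Bond orders are Wiberg's, by GFN2-xTB. The product has C7-C3 measuring 1.59 Å in the path's last minimum. The saddle point has a C7-C3 bond order of 0.29 in the transition state and C7-C3 measuring 2.27 Å at the saddle point. The guess of 2.05 Å for C7-C3 is 0.22 Å shorter than the calculated value.

Turn now to the nitrogen that receives the proton. The saddle point has an N9-H6 bond order of 0.81 and N9-H6 measuring 1.04 Å at the saddle, and the product has N9-H6 measuring 1.02 Å at the path's product end. Around the enamine, the transition state shows a C2-C3 bond order of 1.40 in the transition structure and an N11-C2 bond order of 1.36. The imine and the acid group show an N9-C7 bond order of 1.37 and an O6-C4 bond order of 1.43.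

That brings us to the acid's own proton. The reactant has H6-O6 measuring 0.97 Å at the start of the path. The saddle point has an H6-O6 bond order of 0.08 in the transition state and H6-O6 measuring 1.68 Å at the transition state. The guess of 1.20 Å for H6-O6 is 0.48 Å shorter than the calculated value. The potential stands in for ωB97M-V in def2-TZVPD. To agree with DFT on similar steps, the energy of the saddle point was lowered by three tenths of a kcal/mol. The electronic energies include no zero-point energy, and a hydrogen moves in this step.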